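Take the reaction `Fc1ccc([C:5]#[N+:8][CH2-:2])cc1.C1[CH:1]=[CH:6]1>>Fc1ccc([C:5]2=[N:8][CH2:2][C@H:6]3C[C@@H:1]23)cc1` and begin with what sits on the reacting atoms. C5 carries a para-fluorophenyl ring and is bonded to N8. C2 is a methylene end with a formal negative charge, attached to N8, which bears the formal positive charge. C1 and C6 each carry one hydrogen, and a methylene carbon bridges them. The step drawn here, read from left to right, is a 1,3-dipolar cycloaddition of a nitrile ylide to an alkene.

What are the two molecules on the left? One is the ylide, with the fluorophenyl ring at one end of its chain of C5, N8 and C2. The other is cyclopropene, a three-membered ring with its double bond between C1 and C6. And on the right? You find one fused bicyclic molecule. Which bonds are new? Two: C5-C1 forms, and C2-C6 forms. What is gone? No bond is drawn as breaking; C1-C6 drops to a single bond, and the carbon-nitrogen triple bond of the ylide becomes a double bond. N8 and C2 carry no formal charge in the product. You now have a five-membered ring of C5, N8, C2, C6 and C1, sharing one edge with the three-membered ring. C6 and C1 are the two carbons at the ring fusion, each drawn as a stereocentre.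

Electronic energies in the gas phase are used throughout; the geometries come from B3LYP-D3(BJ)/def2-SVP and stay the same at both levels; by reaction energy is meant the difference between the separate, relaxed molecules of the two sides. From B3LYP-D3(BJ)/def2-SVP to B3LYP-D3(BJ)/def2-TZVP this step's reaction energy goes from -99.3 kcal/mol to -94.7 kcal/mol; that is a shift of +4.6 kcal/mol. Over 262 counted steps of this class, the median shift is +4.9 kcal/mol and eight of ten fall between +4.1 kcal/mol and +5.8 kcal/mol; among those counted, this step lies inside that span. For a further step of this class, add 4.9 kcal/mol to its reaction energy at B3LYP-D3(BJ)/def2-SVP to estimate the one at B3LYP-D3(BJ)/def2-TZVP, allowing 0.9 kcal/mol, that span's farthest reach from its median; the margin tells how well the one level can stand in for the other in this class, not how accurate either is. For this step the rule yields -99.3 kcal/mol plus 4.9 kcal/mol, that is -94.4 kcal/mol; the calculation at B3LYP-D3(BJ)/def2-TZVP has -94.7 kcal/mol; 0.3 kcal/mol apart, inside the margin. This step's reaction energy is better taken from ωB97M-V/def2-TZVP, which on the same geometries gives -105.3 kcal/mol.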